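The ring in which the bonds change at the saddle point of `C/[CH:3]=[CH:4]/[CH:5]=[CH2:1].COC[CH:2]=[S:7]>>COC[C@@H:2]1[C@@H:3](C)[CH:4]=[CH:5][CH2:1][S:7]1` has six atoms: C1, C5, C4, C3, C2 and S7. As drawn, from left to right, this step is a hetero-Diels-Alder reaction of a diene with a thiocarbonyl compound. In the diene `[CH2:1]=[CH:5]/[CH:4]=[CH:3]/C`, C1 is the methylene end and C3 carries the methyl group. In the thiocarbonyl compound `COC[CH:2]=[S:7]`, C2 carries the methoxymethyl group and is double-bonded to S7. C3-C2 and C1-S7 are the new bonds. C2-S7 drops to a single bond, as do C3-C4 and C5-C1, and C4-C5 rises to a double bond. The drawn product `COC[C@H:2]1[S:7][CH2:1][CH:5]=[CH:4][C@@H:3]1C` is a six-membered ring containing S7. The saddle point is the exo one, with methoxymethyl as the reference group.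

The saddle point and the minima on both sides were optimised at B3LYP-D3(BJ)/def2-SVP, and every other level is a single point on those geometries. How high is the barrier of this one saddle point at each level? How far apart do the numbers stand?

Unless the sentence names something else, read every energy as electronic energy at B3LYP-D3(BJ)/def2-SVP in the gas phase and every barrier as measured from the separated molecules. For the geometry's own level, the calculation gives a 3.7 kcal/mol barrier in electronic energy above the separated molecules at B3LYP-D3(BJ)/def2-SVP in the gas phase. A single point with another basis set yields a 3.8 kcal/mol barrier in electronic energy above the separated molecules at B3LYP-D3(BJ)/6-31G(d)//B3LYP-D3(BJ)/def2-SVP in the gas phase. The third level differs in functional as well as in basis set, and its single point yields a 10.8 kcal/mol barrier in electronic energy above the separated molecules at ωB97X-D/6-311+G(d,p)//B3LYP-D3(BJ)/def2-SVP in the gas phase.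

Now the reaction energies, in the same order of levels. The geometry's own level assigns the step a reaction energy of -42.6 kcal/mol in electronic energy between the separate, relaxed molecules of the two sides at B3LYP-D3(BJ)/def2-SVP in the gas phase. The single point with the other basis set comes to a reaction energy of -41.3 kcal/mol in electronic energy between the separate, relaxed molecules of the two sides at B3LYP-D3(BJ)/6-31G(d)//B3LYP-D3(BJ)/def2-SVP in the gas phase. The third level closes the series with a reaction energy of -43.5 kcal/mol in electronic energy between the separate, relaxed molecules of the two sides at ωB97X-D/6-311+G(d,p)//B3LYP-D3(BJ)/def2-SVP in the gas phase.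

What separates each barrier from that of the geometry's own level? Take the change of basis set first: with B3LYP-D3(BJ)/def2-SVP as the reference, B3LYP-D3(BJ)/6-31G(d)//B3LYP-D3(BJ)/def2-SVP moves the barrier, counted from the separated molecules, by no more than 0.1 kcal/mol, in electronic energy in the gas phase: the two values count as about the same. Then comes the level that differs in both respects: with B3LYP-D3(BJ)/def2-SVP as the reference, ωB97X-D/6-311+G(d,p)//B3LYP-D3(BJ)/def2-SVP gives a barrier, counted from the separated molecules, that is 7.1 kcal/mol higher, in electronic energy in the gas phase.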